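Let us begin with what the forecaster has in front of it: the drawn structures, the bonds that change, the level and the medium, and no number from the calculation. We write the step on the board: `c1(OCc2ccc(OC)c(OC)c2)ccc(cc1)[C@H:9]([O:1][C:7](=[O:3])C)[CH:5]1CC1>>c1(ccc([CH:9]=[C:5]2CC2)cc1)OCc1cc(c(OC)cc1)OC.[OH:3][C:7](=[O:1])C`. In kind, the step is a loss of acetic acid from an acetate.

In the reactant, C9 bears O1 of the acetate group, the ring carbon C5 and a benzene ring, and an ether oxygen sits para to C9 on that ring. C5 belongs to a three-membered ring and carries H5. O3 is the carbonyl oxygen of the acetate, double-bonded to C7. Three bonds appear in the drawn change: O3-H5 forms, while C9-O1 and C5-H5 break. C9-C5 becomes double, O1-C7 becomes a double bond, and C7-O3 drops to a single bond. What the forecaster cannot see is any energy, or any distance at the transition state.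

The forecaster reasoned that C9 would carry positive charge at the saddle point. The forecaster judged that the benzylic position, the para alkoxy group and the neighbouring cyclopropyl group would all stabilise that charge. These effects should bring the barrier below that of a simple alkyl acetate. The forecaster argued that the strong ring carbon-hydrogen bond would oppose this. A double bond at the three-membered ring should also be costly, and the gas phase should offer no stabilisation of separated charge. From these opposing factors the forecaster inferred a value for the barrier.

The forecaster turned next to H5. The forecaster reasoned that ion-pair character would make O3 quite basic. The stubborn C5-H5 bond and the product's ring should favour a late transfer. The forecaster expected H5 to be shared evenly between C5 and O3 in the transition state.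

Now we turn to the numbers. The source of both geometries and energies is a neural network potential, OrbMol v2. The potential was fitted to ωB97M-V/def2-TZVPD. Every electronic energy carries a correction from a small network trained on similar steps at the potential's target DFT level. Energies are gas-phase electronic energy, measured from the path's first minimum.

We take the height of the step. The calculation returns a barrier of 51.6 kcal/mol. The blind guess of 42.0 kcal/mol for the barrier came out 9.6 kcal/mol too low. Beside it we write an energy change of 13.7 kcal/mol from the first minimum to the last, with the products together as one complex. A single initial conformer stands behind the barrier.

Next come the geometries. For C9-O1 we compare C9-O1 at 1.46 Å at the reactant end of the path with C9-O1 of length 2.28 Å in the transition structure. Bond orders are Wiberg's, by GFN2-xTB. Around C9 we find a bond order of 0.14 for C9-O1 in the transition structure and a bond order of 1.32 for C9-C5. In the acetate unit we read a bond order of 1.38 for C7-O3 and a bond order of 1.54 for O1-C7. At the moving hydrogen we read a bond order of 0.52 for C5-H5 and a bond order of 0.31 for O3-H5.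

Now the lengths around H5. On the board go C5-H5 at 1.08 Å at the start of the path and C5-H5 at 1.25 Å in the transition structure. The guess of 1.30 Å for C5-H5 turned out 0.05 Å too long. O3-H5 is the remaining bond, and we write O3-H5 at 0.97 Å at the product end beside an O3-H5 distance of 1.39 Å in the transition structure. The guess of 1.31 Å for O3-H5 came out 0.08 Å too short. Electronic energies hold no zero-point energy, while a hydrogen moves in this step.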